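`CC(C)(C)[C:1](=[CH2:8])[CH2:9][Se@@:5](C)=[O:6]`

Let me read what is drawn. C1 carries a tert-butyl group and sits between two carbons, the methylene end C8 and C9. C9 is bonded to selenium, Se5. Se5 carries a methyl group and the oxygen O6. Here is the step: `CC(C)(C)[C:1](=[CH2:8])[CH2:9][Se@@:5](C)=[O:6]>>CC(C)(C)[C:1]([CH2:8][O:6][Se:5]C)=[CH2:9]`. The oxygen has to reach C8, so C8-O6 forms. C9-Se5 breaks. C1-C9 rises to a double bond, C8-C1 drops to a single bond, and Se5-O6 drops to a single bond. I count the reacting atoms at the transition state: O6, Se5, C9, C1 and C8 make a ring of five atoms. The step drawn here, read from left to right, is a [2,3]-sigmatropic rearrangement of an allylic sulfoxide or selenoxide (the Mislow-Evans type).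

What would one expect from these structures? The forecaster reasoned that the long and weak bonds of selenium to carbon would make this ring easy to reach. It judged that the tert-butyl group on C1 would stand outside the path of the forming bond. The forecaster concluded that the climb would be easy. For the energy of the whole step, the forecaster argued that a weak carbon-selenium bond and a selenium-oxygen double bond would be traded for a strong carbon-oxygen single bond and a selenium-oxygen single bond. It assumed that the alkene would keep its substitution pattern. It concluded that the product side would lie below the reactant side.

Now I need an energy. Unless something else is named, an energy here is an electronic energy at ωB97M-V/def2-TZVP on geometries from B3LYP-D3(BJ)/def2-SVP in the gas phase, and a barrier is counted from the reactant at its lowest located minimum. I start with the bare climb, where the calculation arrives at a barrier in electronic energy above the reactant at its lowest located minimum at ωB97M-V/def2-TZVP//B3LYP-D3(BJ)/def2-SVP in the gas phase that comes to 16.5 kcal/mol. The blind forecast of 12.0 kcal/mol for the barrier in electronic energy above the reactant at its lowest located minimum at ωB97M-V/def2-TZVP//B3LYP-D3(BJ)/def2-SVP in the gas phase lies 4.5 kcal/mol under the calculated value.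

I take the kinds of energy one at a time. Adding the zero-point term, I write down a barrier in electronic energy with zero-point energy above the reactant at its lowest located minimum at ωB97M-V/def2-TZVP//B3LYP-D3(BJ)/def2-SVP in the gas phase that comes to 15.9 kcal/mol. Enthalpy comes next, and I note a barrier in enthalpy above the reactant at its lowest located minimum at ωB97M-V/def2-TZVP//B3LYP-D3(BJ)/def2-SVP in the gas phase that comes to 15.6 kcal/mol. Then free energy, where I have a barrier in free energy (harmonic, 1 atm) above the reactant at its lowest located minimum at ωB97M-V/def2-TZVP//B3LYP-D3(BJ)/def2-SVP in the gas phase that comes to 16.9 kcal/mol. Treating the low modes after Grimme, I get a barrier in free energy (low modes after Grimme, 1 atm) above the reactant at its lowest located minimum at ωB97M-V/def2-TZVP//B3LYP-D3(BJ)/def2-SVP in the gas phase that comes to 16.4 kcal/mol.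

One term needs settling before I go on. A standard state is the fixed reference to which a free energy is tied, and for dissolved species that reference is a set concentration. Changing the standard state, I reach a barrier in free energy (harmonic, 1 M) above the reactant at its lowest located minimum at ωB97M-V/def2-TZVP//B3LYP-D3(BJ)/def2-SVP in the gas phase that comes to 16.9 kcal/mol. With the low modes after Grimme on that state, the entry is a barrier in free energy (low modes after Grimme, 1 M) above the reactant at its lowest located minimum at ωB97M-V/def2-TZVP//B3LYP-D3(BJ)/def2-SVP in the gas phase that comes to 16.4 kcal/mol.

Where does the count start? The minimum at the reactant end of the path is a starting point of its own, and from it I take a barrier in electronic energy above the minimum at the reactant end of the path at ωB97M-V/def2-TZVP//B3LYP-D3(BJ)/def2-SVP in the gas phase that comes to 16.5 kcal/mol.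

Now I turn to where the step leads. The step has a reaction energy of -15.6 kcal/mol in electronic energy between the minima at the two ends of the path at ωB97M-V/def2-TZVP//B3LYP-D3(BJ)/def2-SVP in the gas phase. I also note a reaction energy of -18.6 kcal/mol in electronic energy between the minima at the two ends of the path at B3LYP-D3(BJ)/def2-SVP in the gas phase. The calculation also holds a reaction energy of -15.6 kcal/mol in electronic energy between the separate, relaxed molecules of the two sides at ωB97M-V/def2-TZVP//B3LYP-D3(BJ)/def2-SVP in the gas phase. The blind forecast of -8.0 kcal/mol for the reaction energy in electronic energy between the separate, relaxed molecules of the two sides at ωB97M-V/def2-TZVP//B3LYP-D3(BJ)/def2-SVP in the gas phase lies 7.6 kcal/mol over the calculated value.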